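`C[Si](C)(C)O[C@@H:7]1[CH:9]=[CH:6][S:2]1`

A trimethylsilyloxy group sits on C7, the ring carbon next to S2, and C7 also carries one hydrogen, in the reaction as drawn: `C[Si](C)(C)O[C@@H:7]1[CH:9]=[CH:6][S:2]1>>C[Si](C)(C)O/[CH:7]=[CH:9]/[CH:6]=[S:2]`. As drawn, from left to right, this step is a four-electron ring opening of a 2H-thiete. The reactant `C[Si](C)(C)O[C@@H:7]1[CH:9]=[CH:6][S:2]1` is a four-membered ring of S2, C6, C9 and C7, with a stereocentre at C7. C6 and C9 each bear one hydrogen and share the ring's double bond, and S2 carries no substituent. The S2-C7 bond breaks. C6-C9 drops to a single bond, while C9-C7 rises to a double bond and S2-C6 rises to a double bond. The product `C[Si](C)(C)O/[CH:7]=[CH:9]/[CH:6]=[S:2]` is an open chain with the silyloxy oxygen on C7 at one end and S2 at the other. Its C9-C7 double bond is drawn with the oxygen and C6 on opposite sides, and C7 is no longer a stereocentre. Barriers are told in electronic energy, at B3LYP-D3(BJ)/def2-SVP; the structures are the gas-phase ones throughout, and a solvent model is laid on them in single-point calculations; each barrier stands above the reactant at its lowest located minimum. From the gas phase to a conductor-like polarizable continuum model of toluene this step's barrier goes from 7.0 kcal/mol to 6.1 kcal/mol, and the shift is -0.9 kcal/mol. Looking at all 106 counted steps of this class, the shift of the barrier has -0.6 kcal/mol as its median and -1.1 kcal/mol to -0.1 kcal/mol as the span of eight in ten; this step is one of the counted; it lies within that span. When a further step of the class is taken up, take 0.6 kcal/mol off its barrier in the gas phase to estimate the one in the conductor-like model of toluene, in most cases within 0.5 kcal/mol, the farthest that the span runs from its median; no error of a continuum model is in that margin, only the spread of the shift; more than half of the median shift is margin here (0.5 kcal/mol of 0.6 kcal/mol): the direction carries to a further step, the size much less so. Worked through for this step, 7.0 kcal/mol less 0.6 kcal/mol equals 6.4 kcal/mol; the calculation in the conductor-like model of toluene gives 6.1 kcal/mol, and that leaves 0.3 kcal/mol, inside the margin; with nothing taken off the gap would be 0.9 kcal/mol.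

How often such an estimate holds was counted on some computed cases of the class; for further cases it may hold less often.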